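`FC(F)(F)[C:5]([CH:1]=[C:8]=[O:9])=[O:4].Fc1ccc([C:7]#[CH:6])cc1>>Fc1ccc(-[c:7]2[c:8](=[O:9])[cH:1][c:5](C(F)(F)F)[o:4][cH:6]2)cc1`

`FC(F)(F)[C:5]([CH:1]=[C:8]=[O:9])=[O:4].C[Si](C)(C)[C:7]#[CH:6]>>C[Si](C)(C)[c:7]1[c:8](=[O:9])[cH:1][c:5](C(F)(F)F)[o:4][cH:6]1`

Read from left to right, both reactions drawn here are of one class: each is a [4+2] cycloaddition of an alpha-oxoketene with an alkyne to a 4H-pyran-4-one.

The single change between the two structures is the group on C7 of the alkyne: a 4-fluorophenyl group in the 4-fluorophenyl member, a trimethylsilyl group in the trimethylsilyl member. C7 is joined by a triple bond to C6, which carries a hydrogen, and each alkyne is terminal. The 4-fluorophenyl group is attached to C7 through a ring carbon and has fluorine in the para position; the trimethylsilyl group is attached through silicon, which bears three methyl groups. The partner is one molecule in both members, an alpha-oxoketene: C1 bears a hydrogen and is double-bonded to C8 of the ketene unit, C8 is double-bonded to O9, and C1 is singly bonded to C5, the ketone carbon, which carries O4 and a trifluoromethyl group. Two bonds form, O4-C6 and C8-C7, and no bond breaks. C5-C1 rises to a double bond, O4-C5 drops to a single bond, C1-C8 drops to a single bond, and the triple bond C6-C7 becomes a double bond. The varied group stands on C7, an atom that gains a bond. Each product is a pyranone, a six-membered ring of O4, C5, C1, C8, C7 and C6, with O9 as the carbonyl oxygen on C8, the trifluoromethyl group on C5 and the varied group on C7, between C8 and C6.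

A gap is called only where it is larger than 1.0 kcal/mol; the kind of energy and the level stay the same throughout: electronic energy, at B3LYP-D3(BJ)/def2-SVP; each structure is the one optimised in the gas phase, and the solvent model is laid on it by a single point; the zero of both barriers is the separated molecules.

The 4-fluorophenyl member comes to a barrier of 16.0 kcal/mol in the gas phase, the trimethylsilyl member to one of 9.3 kcal/mol, a gap of 6.7 kcal/mol with the trimethylsilyl member as the lower.

In a conductor-like polarizable continuum model of toluene, the 4-fluorophenyl member has a barrier of 17.6 kcal/mol and the trimethylsilyl member one of 10.8 kcal/mol; between the two lies a gap of 6.8 kcal/mol, the trimethylsilyl member being the lower.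

From the gas phase to the conductor-like model of toluene the 4-fluorophenyl member's barrier moves by +1.6 kcal/mol and the trimethylsilyl member's by +1.5 kcal/mol; taken as the trimethylsilyl member's barrier less the 4-fluorophenyl member's, the gap is -6.7 kcal/mol in the gas phase and -6.8 kcal/mol in the conductor-like model of toluene, a move of 0.1 kcal/mol.

With 299 pairs of 216 reactions of this class counted, a single barrier moves by a median of 1.4 kcal/mol, the gap of a pair by a median of 0.2 kcal/mol, signs left aside; eight of ten gaps keep within 0.4 kcal/mol; where the gap is called in the gas phase, in 196 pairs, the order holds in the conductor-like model of toluene in 181, turns in none and is too close to call in 15; this pair is among those counted.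

As for a further pair of this class, the gap in the conductor-like model of toluene is estimated as the gap in the gas phase, plus or minus 0.4 kcal/mol in eight cases of ten; a single barrier is another matter: its median move, 1.4 kcal/mol, is at least twice the gap's, 0.2 kcal/mol; how true the continuum model is lies outside these numbers.

The gap of this pair moves by 0.1 kcal/mol, which lies within the 0.4 kcal/mol of eight in ten; the order of the two holds, with the trimethylsilyl member the lower in the gas phase as in the conductor-like model of toluene.

How often such an estimate holds was counted on some computed cases of the class; for further cases it may hold less often.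

Outside that comparison, on the same geometries, the more reliable ωB97M-V/def2-TZVP gives gas-phase barriers of 23.7 kcal/mol for the 4-fluorophenyl member and 17.4 kcal/mol for the trimethylsilyl member.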